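I start from the drawing: `[CH:5]#[N+:2][NH-:7].c1coc(C[C:1]#[CH:3])n1>>c1coc(C[c:1]2[cH:5][n:2][nH:7][cH:3]2)n1`. On the left, C5 carries one hydrogen and a triple bond to N2. N2 bears a positive charge. N7 sits on N2, carries one hydrogen and bears a negative charge. The other partner has a triple bond between C1 and C3. C3 carries one hydrogen. C1 bears a methylene group. That methylene links to a five-membered ring holding one oxygen and one nitrogen. Two bonds form, C5-C1 and N7-C3. The product has a new five-membered ring with two adjacent nitrogens.

As drawn, from left to right, this step is a 1,3-dipolar cycloaddition of a nitrile imine to an alkyne.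

The forecaster reasoned that a triple bond would become part of an aromatic ring, so the reaction energy should be strongly negative. The forecaster judged the dipole reactive and small. It reasoned that the ring on the methylene could not conjugate with the triple bond. The forecaster expected a barrier below that of comparable alkenes, since a linear alkyne should distort cheaply.

Now I need a number. The setting, unless another is named: electronic energy, ωB97M-V/def2-TZVP//B3LYP-D3(BJ)/def2-SVP, the gas phase, with a barrier measured from the separated molecules. The calculation gives an 8.2 kcal/mol barrier in electronic energy above the separated molecules at ωB97M-V/def2-TZVP//B3LYP-D3(BJ)/def2-SVP in the gas phase. The blind forecast of 11.0 kcal/mol for the barrier in electronic energy above the separated molecules at ωB97M-V/def2-TZVP//B3LYP-D3(BJ)/def2-SVP in the gas phase came out 2.8 kcal/mol too high.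

I go up the ladder one rung at a time. The opening rung is a 9.3 kcal/mol barrier in electronic energy with zero-point energy above the separated molecules at ωB97M-V/def2-TZVP//B3LYP-D3(BJ)/def2-SVP in the gas phase. The next rung is an 8.8 kcal/mol barrier in enthalpy above the separated molecules at ωB97M-V/def2-TZVP//B3LYP-D3(BJ)/def2-SVP in the gas phase. Then I reach a 20.8 kcal/mol barrier in free energy (harmonic, 1 atm) above the separated molecules at ωB97M-V/def2-TZVP//B3LYP-D3(BJ)/def2-SVP in the gas phase. Another handling of the vibrations gives a 21.2 kcal/mol barrier in free energy (low modes after Grimme, 1 atm) above the separated molecules at ωB97M-V/def2-TZVP//B3LYP-D3(BJ)/def2-SVP in the gas phase.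

One choice remains. The standard state of a free energy for dissolved molecules fixes the reference concentration of every species, the same for all of them. Switching the reference gives an 18.9 kcal/mol barrier in free energy (harmonic, 1 M) above the separated molecules at ωB97M-V/def2-TZVP//B3LYP-D3(BJ)/def2-SVP in the gas phase. My last rung combines both choices, and I settle on a 19.4 kcal/mol barrier in free energy (low modes after Grimme, 1 M) above the separated molecules at ωB97M-V/def2-TZVP//B3LYP-D3(BJ)/def2-SVP in the gas phase.

Now I keep the geometries and swap the method. With the saddle point and the minima on both sides kept as optimised at B3LYP-D3(BJ)/def2-SVP, the barrier in electronic energy above the separated molecules in the gas phase comes to 5.1 kcal/mol at B3LYP-D3(BJ)/def2-SVP, 9.6 kcal/mol at B3LYP/6-31G(d), 7.6 kcal/mol at ωB97X-D/def2-SVP and 8.2 kcal/mol at ωB97M-V/def2-TZVP. Against the geometry's own level, from B3LYP-D3(BJ)/def2-SVP to B3LYP/6-31G(d)//B3LYP-D3(BJ)/def2-SVP the barrier, counted from the separated molecules, rises by 4.5 kcal/mol; both barriers are in electronic energy in the gas phase. From B3LYP-D3(BJ)/def2-SVP to ωB97X-D/def2-SVP//B3LYP-D3(BJ)/def2-SVP the barrier, counted from the separated molecules, rises by 2.5 kcal/mol; both barriers are in electronic energy in the gas phase.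

Where does the step lead? The path ends with a reaction energy that comes to -104.6 kcal/mol in electronic energy between the minima at the two ends of the path at ωB97M-V/def2-TZVP//B3LYP-D3(BJ)/def2-SVP in the gas phase. I also note a reaction energy that comes to -100.9 kcal/mol in electronic energy between the minima at the two ends of the path at B3LYP-D3(BJ)/def2-SVP in the gas phase. I finish with a reaction energy that comes to -111.5 kcal/mol in electronic energy between the separate, relaxed molecules of the two sides at ωB97M-V/def2-TZVP//B3LYP-D3(BJ)/def2-SVP in the gas phase. The blind forecast of -66.0 kcal/mol for the reaction energy in electronic energy between the separate, relaxed molecules of the two sides at ωB97M-V/def2-TZVP//B3LYP-D3(BJ)/def2-SVP in the gas phase came out 45.5 kcal/mol too high.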